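`C[C:6](C)=[N+:2](c1cccc(Cl)c1)[BH3-:1]`

The bonds at issue are H1-C6 and B1-H1, both read from the drawn reaction `C[C:6](C)=[N+:2](c1cccc(Cl)c1)[BH3-:1]>>C[CH:6](C)[N:2](c1cccc(Cl)c1)[BH2:1]`. The step drawn here, read from left to right, is a hydride shift from boron to carbon in the Lewis adduct of a borane and an imine. The step starts from the Lewis adduct of the borane and the imine, and the B-N bond stays; the saddle point and the path are computed here for that adduct alone, in the gas phase. The left side is one molecule, the adduct, and its imine part has a double bond between C6 and N2. N2 carries a formal positive charge and a phenyl ring with chlorine in the meta position. B1 carries a formal negative charge and three hydrogens, of which H1 is one. C6 holds two methyl groups and, on this side, has no hydrogen. The right side is also one molecule, and it is neutral as drawn, with neither formal charge left on N2 or B1. H1-C6 is the new bond, and it gives C6 its one hydrogen, so that C6 with its two methyl groups now makes up an isopropyl group on N2. B1-H1 is lost, which leaves B1 with two hydrogens. C6-N2 drops to a single bond, and C6 goes from three bonded neighbours to four. For both reaction energies the reactant side's energy is taken off the product side's: a difference between the reactant and the product, each at its lowest located minimum; in this class one molecule becomes another; the level is B3LYP-D3(BJ)/def2-SVP in the gas phase, for geometries and harmonic frequencies too. This step's reaction energy: -24.3 kcal/mol in electronic energy, -21.4 kcal/mol with zero-point energy; the correction is +2.9 kcal/mol. Zero-point energy is what vibrations hold even at absolute zero; no molecule is gained or lost here, so the correction reflects stiffer or softer vibrations, not more or fewer of them. For the 14,077 computed steps of whatever class in which one molecule becomes another, the largest with 26 non-hydrogen atoms, the corrections have their median at 0.0 kcal/mol; -0.9 kcal/mol to +1.8 kcal/mol holds four in five; without a class to go by, the estimate is the electronic reaction energy itself, give or take 1.8 kcal/mol. In this one class 90 steps are counted: median correction +1.8 kcal/mol, four fifths of them between +1.1 kcal/mol and +2.8 kcal/mol; this step lies over that range. The finer rule puts the reaction energy with zero-point energy of a further step of the class at its electronic reaction energy plus 1.8 kcal/mol, margin 1.0 kcal/mol (how far that range reaches from its median); the margins told here describe the correction's spread, not the reaction energy's accuracy. Worked on this step, the rule by the count of molecules keeps -24.3 kcal/mol; computed: -21.4 kcal/mol; 2.9 kcal/mol apart, outside the count's margin of 1.8 kcal/mol. By the class's median, -24.3 kcal/mol plus 1.8 kcal/mol, the estimate for this step is -22.5 kcal/mol: a gap of 1.1 kcal/mol to the computed -21.4 kcal/mol, outside the class's margin of 1.0 kcal/mol; on this step the class's rule is the closer of the two.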